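The bonds to be made and broken are named by the labels on the atoms of `CC(C)(C)[C@H:9]([CH3:2])[N+:4](C)(C)[O-:8]>>CC(C)(C)[CH:9]=[CH2:2].C[N:4](C)[OH:8]`. The step drawn here, read from left to right, is a Cope elimination.

On the left stands one molecule, an amine oxide. Its nitrogen, N4, carries a formal positive charge and four substituents: two methyl groups, the oxygen O8 and the carbon C9. O8 is bonded to N4 alone and carries a formal negative charge, so the molecule as a whole is neutral. C9 is a stereocentre as drawn, and its four different substituents are a hydrogen, a tert-butyl group, N4 and the methyl carbon C2. C2 bears three hydrogens, one of them named H2.

Two bonds break: H2-C2 at the methyl carbon and C9-N4 at the stereocentre. These two bonds start from neighbouring carbons, C2 and C9, which are bonded to each other. One bond forms: H2-O8. C2-C9, a single bond on the left, rises to a double bond. The tert-butyl group, the two methyl groups on N4 and the nitrogen-oxygen bond stand unchanged on both sides of the arrow.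

Two molecules stand on the right. In the alkene, the new double bond joins a methylene end, C2, to C9, which bears one hydrogen and the tert-butyl group and is no stereocentre on this side. In the hydroxylamine, the new bond is the one from O8 to H2, and N4, now neutral, bears the two methyl groups and O8.

Counted from the reactant at its lowest located minimum; in this class one molecule passes through the saddle point; all at B3LYP-D3(BJ)/def2-SVP in the gas phase, the geometries and harmonic frequencies too. Zero-point energy is what a molecule's vibrations keep at absolute zero; a barrier takes in its change from starting point to saddle point. 16.6 kcal/mol in electronic energy, 12.1 kcal/mol with zero-point energy: a correction of -4.5 kcal/mol. 63 reactions counted for the class: a median correction of -4.3 kcal/mol, four in five between -4.8 kcal/mol and -3.5 kcal/mol. Taking 4.3 kcal/mol off the electronic barrier of each of these reactions gave the one with zero-point energy to within 0.8 kcal/mol in at least four cases in five: the margin to keep. For this reaction the median correction gives 12.3 kcal/mol, the computed barrier 12.1 kcal/mol: a gap of 0.2 kcal/mol, inside the margin. This step's electronic barrier is better taken from ωB97M-V/def2-TZVP, which on the same geometries gives 25.8 kcal/mol.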